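`CCO[C:7]([N:5](C)[CH2:8][CH:6]=[CH2:2])=[CH2:9]`

Let us draw the ring in which the bonds change: C9, C7, N5, C8, C6, C2, and back to C9. At the saddle point these reacting atoms form a ring of six, and the calculation finds it in a boat shape.

We start from `CCO[C:7]([N:5](C)[CH2:8][CH:6]=[CH2:2])=[CH2:9]`. N5 carries a methyl group, the allyl arm that begins at C8, and C7. C7 also holds the ethoxy group and a double bond to the methylene C9. At the end of the allyl arm stands the methylene C2. C9-C2 forms. N5-C8 breaks. C7-N5 rises to a double bond, C8-C6 rises to a double bond, C9-C7 drops to a single bond, and C6-C2 drops to a single bond. What we have then is `CCO/[C:7](=[N:5]/C)[CH2:9][CH2:2][CH:6]=[CH2:8]`, with the allyl arm turned end for end and now bound to carbon.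

The geometries, the saddle point's and those of the minima on both sides, come from B3LYP-D3(BJ)/def2-SVP; every other level is a single point on them. We fix the convention: unless something else is named, an energy here is an electronic energy at B3LYP-D3(BJ)/def2-SVP in the gas phase, and a barrier is counted from the reactant at its lowest located minimum.

Now the questions on the whiteboard. What does the barrier do when we keep these geometries and go to another level? Which way does each change go, and by how much?

We take the other basis set to begin with: in electronic energy in the gas phase, the change from B3LYP-D3(BJ)/def2-SVP to B3LYP-D3(BJ)/6-31G(d)//B3LYP-D3(BJ)/def2-SVP lowers the barrier, counted from the reactant at its lowest located minimum, by 2.9 kcal/mol. Then comes the third level, where in electronic energy in the gas phase, the change from B3LYP-D3(BJ)/def2-SVP to ωB97X-D/6-311+G(d,p)//B3LYP-D3(BJ)/def2-SVP raises the barrier, counted from the reactant at its lowest located minimum, by 5.4 kcal/mol.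

How high, then, is the barrier at each of the three levels? Written in the same order, on the geometries optimised at B3LYP-D3(BJ)/def2-SVP, the saddle point's and those of the minima on both sides, the barrier in electronic energy above the reactant at its lowest located minimum in the gas phase comes to 36.7 kcal/mol at B3LYP-D3(BJ)/def2-SVP, 33.8 kcal/mol at B3LYP-D3(BJ)/6-31G(d) and 42.1 kcal/mol at ωB97X-D/6-311+G(d,p).

There remains the energy of the step from side to side. At the geometry's own level the calculation gives a reaction energy in electronic energy between the separate, relaxed molecules of the two sides at B3LYP-D3(BJ)/def2-SVP in the gas phase that comes to -13.8 kcal/mol. With the second basis set we write a reaction energy in electronic energy between the separate, relaxed molecules of the two sides at B3LYP-D3(BJ)/6-31G(d)//B3LYP-D3(BJ)/def2-SVP in the gas phase that comes to -16.4 kcal/mol. For the third level we note a reaction energy in electronic energy between the separate, relaxed molecules of the two sides at ωB97X-D/6-311+G(d,p)//B3LYP-D3(BJ)/def2-SVP in the gas phase that comes to -15.4 kcal/mol.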